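`C/[N+:7]([CH2-:9])=[CH:6]/[C:5](C)=O.N#CC[CH:1]=[CH2:2]>>C[N:7]1[CH2:9][CH2:2][C@H:1](CC#N)[C@@H:6]1[C:5](C)=O`

`C/[N+:7]([CH2-:9])=[CH:6]/C.N#CC[CH:1]=[CH2:2]>>C[N:7]1[CH2:9][CH2:2][C@@H:1](CC#N)[C@H:6]1C`

One class holds both reactions shown: taken from left to right as drawn, either one is a 1,3-dipolar cycloaddition of an azomethine ylide to an alkene.

The acetyl member and the methyl member have the same alkene on the left-hand side: a terminal double bond C1-C2 with a cyanomethyl group on C1. Both also have the same ylide frame there. N7 carries a methyl group and a formal positive charge; it is joined to the methylene carbon C9, which carries the formal negative charge, and it stands in a double bond to C6. On the right-hand side of each reaction stands one molecule with no formal charges, built on a saturated ring of five atoms: N7, C9, C2, C1 and C6. Two bonds form, C6-C1 and C9-C2. C1-C2 drops to a single bond, and the link between C6 and N7, double on the left-hand side, is single on the right-hand side. No pair of bonded atoms comes apart. The one group that is changed stands on C6, an atom whose bonds change: the acetyl member has an acetyl group there, attached through its carbonyl carbon C5, and the methyl member has a methyl group. On the left-hand side, this group is on the doubly bonded carbon of the ylide; on the right-hand side, it is on the ring carbon between N7 and C1.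

Right-hand side less left-hand side, taken between the separate, relaxed molecules of the two sides: that is either member's reaction energy; a difference of 1.0 kcal/mol or less is too close to call; above that, the lower reaction energy is the more negative or less positive one; neither the level nor the medium changes: each number is a reaction energy at B3LYP-D3(BJ)/def2-SVP in the gas phase; the structures of reactants and products were optimised once, at B3LYP-D3(BJ)/def2-SVP, and their harmonic frequencies come from that level too; the conditions behind a free energy are an ideal gas at 1 atm for each molecule, and 298.15 K; a product that is one molecule has less free motion than the two reactants had, and only the free energy counts that loss of entropy.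

Taken in electronic energy, the reaction energy is -52.2 kcal/mol in the acetyl member's case and -68.2 kcal/mol in the methyl member's: a difference of 16.0 kcal/mol, and the methyl member lies lower.

For the reaction energy in free energy the calculation returns -34.0 kcal/mol for the acetyl member and -48.0 kcal/mol for the methyl member, so that the methyl member lies 14.0 kcal/mol lower.

The difference, the methyl member's reaction energy less the acetyl member's, is what a formal exchange would cost or give: the methyl member's reaction forwards together with the acetyl member's backwards.

The shifts from electronic energy to free energy are +18.2 kcal/mol (the acetyl member) and +20.2 kcal/mol (the methyl member); with its sign, the difference is -16.0 kcal/mol before and -14.0 kcal/mol after the change, 2.0 kcal/mol apart.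

In this class, where 381 pairs of 354 reactions are counted, the median sizes are 18.6 kcal/mol for the shift of a reaction energy and 0.5 kcal/mol for the change of a difference; in eight pairs out of ten the change stays at 1.0 kcal/mol or less; a lower member can be named in electronic energy in 298 pairs: in free energy the same member is lower in 278, the other in none, and the call is too close in 20; that count includes this pair.

For one more pair from the class, the difference in free energy can be put equal to the one in electronic energy, a rule that is off by 1.0 kcal/mol or less eight times out of ten; in 278 of the 298 ranked pairs the lower member stays the same; one reaction energy alone shifts by 18.6 kcal/mol in the median, at least double the 0.5 kcal/mol of a difference; whether the harmonic treatment is right in itself, these counts do not say.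

Held against that rule, this pair's difference changes by 2.0 kcal/mol, outside the rule's 1.0 kcal/mol; the ranking is the same both times: the methyl member lies lower in electronic energy and in free energy.

How often such an estimate holds was counted on some computed cases of the class; for further cases it may hold less often.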